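What bonds change in the step `N[O:7][CH3:2].N/[N:5]=[CH:8]\N>>N[N:5]([CH:8](N)[O:7]N)[CH3:2]`, and where does its barrier stand among the steps of its class? What changes in this step is this: a carbon-nitrogen bond forms, a carbon-oxygen bond forms, a carbon-oxygen bond breaks and a carbon-nitrogen double bond becomes a single bond; the class of this step holds steps that start from two molecules, taken from a public data set and computed anew, that share one pattern of such changes with it. In the steps of one class the same bonds change and the same ones share an atom; the members have at most 10 non-hydrogen atoms.

In `[CH3:2][O:7]N`, methoxyamine, the reacting atoms are the methyl carbon C2 and the oxygen O7. C2 bears three hydrogens and has O7 as its sole non-hydrogen neighbour, and O7 also bears an amino group. In `N/[CH:8]=[N:5]\N` the reacting atoms are N5 and C8, joined by a double bond. N5 bears an amino group, and C8 bears an amino group and one hydrogen, which puts two nitrogens on C8. All three species of the step are drawn neutral and open-chain. Four bonds change among these four atoms. C2-O7 breaks, and the methyl group is lost from O7. C2-N5 forms, which places that methyl group on N5. O7-C8 forms, and C8-N5 drops to a single bond. At the saddle point C2, O7, C8 and N5 form a ring of four atoms. New in the product `[CH3:2][N:5](N)[CH:8](N)[O:7]N` are the two bonds C2-N5 and O7-C8: N5 now bears three non-hydrogen neighbours, the methyl group, its amino group and C8, and C8 is a saturated carbon bearing O7, N5, an amino group and one hydrogen.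

The geometries come from B3LYP-D3(BJ)/def2-SVP; the barriers, electronic energies in the gas phase, count from the separated molecules. The barrier of this step: 71.4 kcal/mol at B3LYP-D3(BJ)/def2-SVP; 79.0 kcal/mol at ωB97M-V/def2-TZVP; the move, +7.6 kcal/mol. That move has a median of +4.3 kcal/mol in its class (70 steps computed alike) and runs from +2.3 kcal/mol to +7.9 kcal/mol in eight of ten: this step lies inside that span. For a next step of this class computed alike, add the class's median to its barrier at B3LYP-D3(BJ)/def2-SVP and allow 3.6 kcal/mol either way for the barrier at ωB97M-V/def2-TZVP: eight of ten or more of the counted steps lay inside. Taken as it is, this step's barrier at B3LYP-D3(BJ)/def2-SVP misses the one at ωB97M-V/def2-TZVP by 7.6 kcal/mol; with the median added the sum reads 75.7 kcal/mol and misses by 3.3 kcal/mol: within the allowance. The 70 steps counted include this step.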